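In the methylated cyclopentadiene `C[C:7]1=[CH:9]C[CH:3]=[CH:6]1` the methyl group sits on C7, next to the diene end C9. In the aldehyde `FC(F)[CH:8]=[O:2]` a difluoromethyl group sits on the carbonyl carbon C8. The second member of the pair, `c1coc([CH:8]=[O:2])n1`, carries an oxazol-2-yl group on C8 and differs in nothing else. The reaction as drawn is `C[C:7]1=[CH:9]C[CH:3]=[CH:6]1.FC(F)[CH:8]=[O:2]>>C[C:7]1=[CH:6][C@@H:3]2C[C@H:9]1[C@@H:8](C(F)F)[O:2]2`. Two bonds form, C9-C8 and C3-O2. In the same step C8-O2, C9-C7 and C6-C3 each drop to a single bond, and C7-C6 rises to a double bond. The varied group stands directly on C8, an atom that gains a bond.

The forecaster reasoned that the electrophilicity of C8 would govern the barrier. The difluoromethyl group was thought to withdraw electron density through the sigma framework only. The forecaster expected this to make the aldehyde a much better acceptor with nothing lost on disrupting the carbonyl pi bond. The oxazol-2-yl group should act chiefly through pi conjugation. That conjugation should lower the acceptor orbital somewhat and should also stabilise the starting aldehyde, and part of this stabilisation would be forfeited on the way to the transition state. The forecaster concluded that the difluoromethyl aldehyde would have the lower barrier, with the oxazol-2-yl aldehyde expected to lag behind.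

The setting, unless another is named: electronic energy, ωB97M-V/def2-TZVP//B3LYP-D3(BJ)/def2-SVP, the gas phase, with a barrier measured from the separated molecules. Each member's transition state is the exo one; the endo paths are not compared here. The blind forecast that the difluoromethyl member would have the lower barrier holds: the barrier in electronic energy above the separated molecules at ωB97M-V/def2-TZVP//B3LYP-D3(BJ)/def2-SVP in the gas phase for the difluoromethyl member, 13.0 kcal/mol, is lower than that for the oxazol-2-yl member, 16.7 kcal/mol. On the size of the difference, the blind forecast of 3.0 kcal/mol for the gap by which the difluoromethyl member would lie below the other, both barriers taken in electronic energy above the separated molecules at ωB97M-V/def2-TZVP//B3LYP-D3(BJ)/def2-SVP in the gas phase, came out 0.7 kcal/mol too small, which counts as a hit. With the oxazol-2-yl group on C8, the barrier in electronic energy above the separated molecules at ωB97M-V/def2-TZVP//B3LYP-D3(BJ)/def2-SVP in the gas phase of the oxazol-2-yl member lies 3.7 kcal/mol above that of the difluoromethyl member. A second set of barriers belongs to the same structures: the barrier in electronic energy above the separated molecules at B3LYP-D3(BJ)/def2-SVP in the gas phase for the difluoromethyl member, 8.7 kcal/mol, is lower than that for the oxazol-2-yl member, 13.9 kcal/mol.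

Along the path as a whole, the transition state is central in both members. By bond order is meant the Wiberg bond order in the IAO basis, at B3LYP-D3(BJ)/def2-SVP. The varied group stands on C8, and the bond from C8 to the diene, C9-C8, is the one to ask about. The share of its change in bond order that C9-C8 has made at the transition state of the difluoromethyl member, 53%, and that at the transition state of the oxazol-2-yl member, 52%, are about the same. The other new bond joins the carbonyl oxygen O2 to C3. The share of its change in bond order that C3-O2 has made at the transition state of the oxazol-2-yl member, 40%, is larger than that at the transition state of the difluoromethyl member, 29%. Within the difluoromethyl member, at the transition state of the difluoromethyl member, C9-C8 is further along than C3-O2. On average the two forming bonds stand at 41% of their change in bond order at the transition state of the difluoromethyl member, and on average the two forming bonds stand at 46% of their change in bond order at the transition state of the oxazol-2-yl member. How evenly do the two forming bonds change? The synchronicity at the transition state of the difluoromethyl member, 0.71, is smaller than that at the transition state of the oxazol-2-yl member, 0.87. At the end of the path stand the products `CC1=C[C@@H]2C[C@H]1[C@@H](C(F)F)O2` and `CC1=C[C@H]2C[C@@H]1[C@H](c1ncco1)O2`, and the reaction energy in electronic energy between the separate, relaxed molecules of the two sides at ωB97M-V/def2-TZVP//B3LYP-D3(BJ)/def2-SVP in the gas phase for the difluoromethyl member, -19.6 kcal/mol, is lower than that for the oxazol-2-yl member, -14.1 kcal/mol.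

Back at the transition state, does the share of its bond change that C3-O2 has made go along with the barrier?

In this pair the lower barrier in electronic energy above the separated molecules at ωB97M-V/def2-TZVP//B3LYP-D3(BJ)/def2-SVP in the gas phase goes with the smaller share of its change in bond order that C3-O2 has made at the transition state.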